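I start with the drawing. The two tetrazoles are `CCC[n:5]1[n:2][n:4][c:8](-c2ccccc2)[n:6]1` and `c1ccc(-[c:8]2[n:4][n:2][n:5](-c3cccnc3)[n:6]2)cc1`. Both carry a phenyl ring on C8. The one change is the group on N5: a propyl chain in one member, a 3-pyridyl ring in the other. N5 is a reacting atom, so the change sits directly on the reaction centre. N5-N2 breaks. C8-N4 breaks too. N2 and N4 leave as dinitrogen, `N#N`.

What should the group do? The forecaster reasoned that negative charge would build on N5 on the way to the transition state. It expected the 3-pyridyl ring to spread that charge through conjugation. It also expected the ring nitrogen to add an inductive pull. The forecaster thought the propyl chain would push electron density toward N5. The chain would have no way to delocalize the charge. The forecaster reasoned that the aryl conjugation would already be partly present in the reactant. That should limit the gap between the two barriers. The 3-pyridyl member was expected to have the lower barrier.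

Now I need energies: energies are given in electronic energy at ωB97M-V/def2-TZVP//B3LYP-D3(BJ)/def2-SVP in the gas phase, unless something else is named, and a barrier is counted from the minimum at the reactant end of the path. As to the order of the two members, the blind forecast that the 3-pyridyl member would have the lower barrier holds: the barrier in electronic energy above the minimum at the reactant end of the path at ωB97M-V/def2-TZVP//B3LYP-D3(BJ)/def2-SVP in the gas phase for the 3-pyridyl member, 45.9 kcal/mol, is lower than that for the propyl member, 52.2 kcal/mol. Now the gap itself. The barrier in electronic energy above the minimum at the reactant end of the path at ωB97M-V/def2-TZVP//B3LYP-D3(BJ)/def2-SVP in the gas phase of the propyl member lies 6.3 kcal/mol above that of the 3-pyridyl member. On its size, the blind forecast of 3.0 kcal/mol for the gap by which the 3-pyridyl member would lie below the other, both barriers taken in electronic energy above the minimum at the reactant end of the path at ωB97M-V/def2-TZVP//B3LYP-D3(BJ)/def2-SVP in the gas phase, came out 3.3 kcal/mol too small.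

I turn to the transition states. Bond orders are Wiberg bond orders in the IAO basis and charges are IAO charges, at B3LYP-D3(BJ)/def2-SVP. The group sits on N5, and N5-N2 is the bond I ask about. The other breaking bond is C8-N4. For these bonds and for N5 itself, the two members are about the same in the mean share of their change in bond order that the two breaking bonds have made, the charge on N5 and the synchronicity, all at the transition state. The transition state is late in both members.

I spend my attention on the atoms further round the ring. I take N2, the atom parting from N5. The charge on N2 at the transition state of the propyl member, -0.06 e, is more negative than that at the transition state of the 3-pyridyl member, -0.02 e. N4 is its partner in the departing dinitrogen. The charge on N4 at the transition state of the propyl member, -0.07 e, is more negative than that at the transition state of the 3-pyridyl member, -0.04 e. Then C8, at the other end of the breaking pair. The charge on C8 at the transition state of the propyl member, 0.10 e, is more negative than that at the transition state of the 3-pyridyl member, 0.13 e.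

Where does each path end? Dinitrogen leaves behind `CCC[N-][N+]#Cc1ccccc1` in one member and `C(#[N+][N-]c1cccnc1)c1ccccc1` in the other. The reaction energy in electronic energy between the minima at the two ends of the path at ωB97M-V/def2-TZVP//B3LYP-D3(BJ)/def2-SVP in the gas phase for the propyl member, 27.4 kcal/mol, is higher than that for the 3-pyridyl member, 19.6 kcal/mol.

One check remains. The propyl member has a barrier for the propyl member of 44.3 kcal/mol in electronic energy above the minimum at the reactant end of the path at B3LYP-D3(BJ)/def2-SVP in the gas phase. The 3-pyridyl member has a barrier for the 3-pyridyl member of 37.1 kcal/mol in electronic energy above the minimum at the reactant end of the path at B3LYP-D3(BJ)/def2-SVP in the gas phase.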